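`Cl[CH2:2][C:8]([CH:3]=[N+:6]=[N-:9])=[O:1]`

What happens to the bonds C2-C3, C2-C8 and C3-N6 in `Cl[CH2:2][C:8]([CH:3]=[N+:6]=[N-:9])=[O:1]>>[N:9]#[N:6].Cl[CH2:2][CH:3]=[C:8]=[O:1]`?

As drawn, from left to right, this step is a Wolff rearrangement.

C2-C3 forms, while C2-C8 and C3-N6 break. The reactant is a diazoketone: the carbonyl carbon C8, double-bonded to O1, holds two carbon neighbours. One is C2, a methylene carbon that bears the chlorine. The other is C3, which bears one hydrogen and the diazo group, with N6 formally positive and N9 formally negative. C2 passes from C8 to C3, and N6 leaves C3 with N9 as dinitrogen, where N6-N9 is a triple bond, drawn double in the reactant. C8-C3 rises to a double bond. The second product is a ketene: C3 bears C2 and one hydrogen, and C8 stands between C3 and O1 with two double bonds.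

Nothing was optimised in a solvent model: the gas-phase geometries are kept, and the energy in such a model is computed on them as they are; the zero of every barrier is the reactant at its lowest located minimum; the level is B3LYP-D3(BJ)/def2-SVP throughout, and the kind of energy is electronic. For this step the calculation gives a barrier of 46.6 kcal/mol in a conductor-like polarizable continuum model of acetonitrile and of 47.1 kcal/mol in the SMD (solvation model based on density) continuum model of acetonitrile, a shift of +0.5 kcal/mol with the change of model. With 110 steps of this class counted, this change of model moves the barrier by +0.6 kcal/mol in the median; +0.3 kcal/mol to +0.8 kcal/mol covers eight of ten steps; this step belongs to those counted and lies within that span. Turning to a further step of this class, the estimate of the barrier in the SMD model of acetonitrile is the value in the conductor-like model of acetonitrile plus 0.6 kcal/mol; that estimate has a margin of 0.3 kcal/mol, the span's greatest distance from the median; the margin tells how well the one model's barrier can stand in for the other's, nothing on either model's accuracy. For the step at hand, 46.6 kcal/mol plus 0.6 kcal/mol gives 47.2 kcal/mol, while the SMD model of acetonitrile gives 47.1 kcal/mol, so that 0.1 kcal/mol lies between the two, inside the margin; the barrier in the conductor-like model of acetonitrile, left as it is, lies 0.5 kcal/mol from the value computed in the SMD model of acetonitrile. On the same geometries the more reliable ωB97M-V/def2-TZVP puts this step's gas-phase barrier 11.0 kcal/mol lower than B3LYP-D3(BJ)/def2-SVP does.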